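`C/[N:8]=[N+:2](\C)[N-:5]C(=O)C(F)(F)F.CO[C:6]#[CH:3]`

The bonds that have to be made are N8-C3 and N5-C6, and the whole change is drawn as `C/[N:8]=[N+:2](\C)[N-:5]C(=O)C(F)(F)F.CO[C:6]#[CH:3]>>CO[C:6]1=[CH:3][N:8](C)[N:2](C)[N:5]1C(=O)C(F)(F)F`. The step drawn here, read from left to right, is a 1,3-dipolar cycloaddition of an azimine to an alkyne. The azimine, `C/[N:8]=[N+:2](\C)[N-:5]C(=O)C(F)(F)F`, is a chain of three nitrogen atoms. N8 carries a methyl group and is double-bonded to N2. N2 carries the second methyl group and the formal positive charge. N5 carries the formal negative charge and the trifluoroacetyl group, and it is joined to N2 by a single bond. The alkyne, `[CH:3]#[C:6]OC`, has a triple bond between C3 and C6, with a methoxy group on C6 and a hydrogen on C3.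

The drawn product, `CO[C:6]1=[CH:3][N:8](C)[N:2](C)[N:5]1C(=O)C(F)(F)F`, is a ring of five atoms, C6, C3, N8, N2 and N5, and it carries no formal charges. In this ring N8 is bonded to C3 and N5 to C6. N8 and N2 each keep their methyl group, and N5 keeps the trifluoroacetyl group. C6 is the carbon with the methoxy group on both sides of the reaction, and C3 is the carbon with the hydrogen. N8-N2 drops to a single bond. C3-C6, triple in the alkyne, is a double bond in the ring. N2-N5 is drawn single on both sides.

Unless something else is named, an energy here is an electronic energy at B3LYP-D3(BJ)/def2-SVP in the gas phase, and a barrier is counted from the complex of the two partners. The bond orders are of Wiberg's kind, in the IAO basis. The path can now be followed from the reactant end, with N8 and C3 as one pair of atoms and N5 and C6 as the other. The distances to look at join these pairs, and at 25% of the stretch of the path in which the bonds change the electronic energy at B3LYP-D3(BJ)/def2-SVP in the gas phase is 12.7 kcal/mol above the complex of the two partners, with N8-C3 at 2.19 Å (bond order 0.23), N5-C6 at 2.55 Å (0.12).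

Where on the path does the transition state lie? The transition state comes at 35% of the stretch of the path in which the bonds change. How far have the bond changes come there? Judged by how far the bond changes have come at the transition state, 28% on average (under 40% early, over 60% late), the transition state is early; the per cent of the stretch says where it lies on the way, which is another measure. How high does the transition state stand? The calculation gives a barrier in electronic energy above the complex of the two partners at B3LYP-D3(BJ)/def2-SVP in the gas phase that comes to 13.9 kcal/mol. Beside it stands a barrier in electronic energy above the complex of the two partners at ωB97M-V/def2-TZVP//B3LYP-D3(BJ)/def2-SVP in the gas phase that comes to 18.9 kcal/mol. The path runs in one stage.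

Then N8-C3 and N5-C6 are the bonds to read again, and at 98% of the stretch of the path in which the bonds change the electronic energy at B3LYP-D3(BJ)/def2-SVP in the gas phase is 35.3 kcal/mol below the complex of the two partners, with N8-C3 at 1.43 Å (bond order 1.06), N5-C6 at 1.59 Å (0.86). At 98% of that stretch the path is not yet at its end: the energy there lies 15.9 kcal/mol above the minimum at the product end of the path. Computed for the step is a reaction energy in electronic energy between the minima at the two ends of the path at B3LYP-D3(BJ)/def2-SVP in the gas phase that comes to -51.2 kcal/mol.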